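`C[O:4][C:9](=[O:2])/[C:1](N)=[C:7](/N)O`

Four atoms make up the ring in which the bonds change at the saddle point: O4, C9, C1 and C7. Before any number is worth hearing, what does the step do? The reactant is `C[O:4][C:9](=[O:2])/[C:1](N)=[C:7](/N)O`, and the product is `C[O:4][C:7](N)(O)[C:1](N)=[C:9]=[O:2]`. In the reactant the methoxy oxygen O4 is bonded to the ester carbon C9, which also carries O2 and is joined to C1. C1 bears an amino group and is doubly bonded to C7, the carbon with an amino and a hydroxyl group. In the product O4 stands on C7. So C7-O4 forms and C9-O4 breaks. C7-C1 drops to a single bond, and C9-C1 rises to a double bond, which leaves C9 doubly bonded on both sides, to C1 and to O2. The whole change is `C[O:4][C:9](=[O:2])/[C:1](N)=[C:7](/N)O>>C[O:4][C:7](N)(O)[C:1](N)=[C:9]=[O:2]`.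

The saddle point and the minima on both sides of it were optimised at B3LYP-D3(BJ)/def2-SVP in the gas phase; every other level is a single point on those structures. What must be fixed before an energy means anything? The convention: unless something else is named, an energy here is an electronic energy at B3LYP-D3(BJ)/def2-SVP in the gas phase, and a barrier is counted from the minimum at the reactant end of the path.

How high is the climb, and how does the value depend on the level that is asked? For the methoxy shift, with the saddle point and the minima on both sides kept as optimised at B3LYP-D3(BJ)/def2-SVP, the barrier in electronic energy above the minimum at the reactant end of the path in the gas phase comes to 49.2 kcal/mol at B3LYP-D3(BJ)/def2-SVP, 52.2 kcal/mol at M06-2X/def2-TZVP and 48.9 kcal/mol at ωB97M-V/def2-TZVP.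

What does the product cost against the reactant? The geometry's own level gives a 29.8 kcal/mol reaction energy in electronic energy between the minima at the two ends of the path at B3LYP-D3(BJ)/def2-SVP in the gas phase. Next comes a 27.8 kcal/mol reaction energy in electronic energy between the minima at the two ends of the path at M06-2X/def2-TZVP//B3LYP-D3(BJ)/def2-SVP in the gas phase. The third value is a 27.4 kcal/mol reaction energy in electronic energy between the minima at the two ends of the path at ωB97M-V/def2-TZVP//B3LYP-D3(BJ)/def2-SVP in the gas phase.

What remains is the size of each shift in the barrier against the geometry's own level. Set against B3LYP-D3(BJ)/def2-SVP, M06-2X/def2-TZVP//B3LYP-D3(BJ)/def2-SVP raises the barrier, counted from the minimum at the reactant end of the path, by 3.0 kcal/mol, both in electronic energy in the gas phase. Set against B3LYP-D3(BJ)/def2-SVP, ωB97M-V/def2-TZVP//B3LYP-D3(BJ)/def2-SVP moves the barrier, counted from the minimum at the reactant end of the path, by 0.3 kcal/mol, which counts as about the same, both in electronic energy in the gas phase.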